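In the reaction as drawn, `C[C:5]1(C)[O:4][CH:3]=[C:6]1c1ccc(C(F)(F)F)cc1>>C[C:5](C)=[C:6](c1ccc(C(F)(F)F)cc1)[CH:3]=[O:4]`, two methyl groups sit on C5, and a phenyl ring with a trifluoromethyl group at its para position sits on C6. C3 carries a single hydrogen, and O4 carries nothing beyond its two ring bonds. The starting molecule is a ring of four atoms, three carbons and one oxygen, with one double bond in it. Going round from the oxygen, O4 is bonded to C3, C3 is double-bonded to C6, C6 is bonded to C5, and C5 is bonded back to O4. C5 has no hydrogen: its four bonds go to the two methyl groups, to O4 and to C6. C6 has no hydrogen either, its three neighbours being C3, C5 and the phenyl ring. One molecule reacts alone, with no partner, and starting material and product are isomers. O4-C5 breaks and the ring opens. C3-C6 drops to a single bond. O4-C3 rises to a double bond, and C3 now bears an aldehyde oxygen beside its hydrogen. C6-C5 rises to a double bond, which makes the open chain an aldehyde with an alkene carbon, C6, right beside the carbonyl.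

The numbers of 58 reactions of our own computing, each, as drawn, a four-electron ring opening of a 2H-oxete, stand together on a card (a summary in numbers, counted over reactions of one class) of this reaction's class; without exception they start from 2H-oxete, 3-methyl-2H-oxete, or a 2,2-dimethyl-2H-oxete with a group at position 3. The setting: electronic energy, ωB97M-V/def2-TZVP//B3LYP-D3(BJ)/def2-SVP, the gas phase; a barrier is measured from the minimum at the reactant end of the path. With 27.9 kcal/mol as their median, eight of ten of the card's barriers fall between 25.6 kcal/mol and 30.1 kcal/mol. Tried on its own members, each left out in turn, the median of the others misses the calculated barrier by 1.4 kcal/mol on the mean; 76% of these estimates lie within two kcal/mol. For this reaction, left out of the count, the card says 28.0 kcal/mol. This reaction's own calculation finds a barrier of 27.9 kcal/mol. Held against the range that eight in ten of the card's barriers fill, this barrier lies inside it. The estimate missed by 0.1 kcal/mol, too high; that is smaller than the card's mean error of 1.4 kcal/mol. At the saddle point, for O4-C5 eight of ten of the card's reactions have 2.06 Å to 2.12 Å, the card estimates 2.09 Å, and the calculation gives 2.09 Å.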